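As drawn in `NC(=O)[N:1](N)[CH2:2][CH2:6]O>>[H]/[C-:2]=[N+:1](\N)C(N)=O.O[CH3:6]`, N1 carries a carbamoyl group and an amino group and is bonded to C2, a methylene carbon, and C2 is bonded to C6, a second methylene carbon that bears a hydroxyl group. A class here gathers steps in which the same bonds change; in this step a carbon-hydrogen bond forms, a carbon-carbon bond breaks, a carbon-hydrogen bond breaks and a carbon-nitrogen single bond becomes a double bond; its fellow members are steps that start from one molecule, from two public data sets, recomputed here. The sorting looks at the changing bonds and at which of them share an atom, at nothing beyond in the molecule; the members hold up to 10 non-hydrogen atoms. The reactant, `NC(=O)[N:1](N)[CH2:2][CH2:6]O`, is a single open-chain molecule, a semicarbazide whose side chain on N1 ends in the hydroxyl group. The products are two separate molecules, `[H]/[C-:2]=[N+:1](\N)C(N)=O` and methanol, `[CH3:6]O`. H2 stands on C2 in the reactant and on C6 in methanol: C2-H2 breaks and C6-H2 forms. C2-C6 breaks in the same step, and this cleavage separates the two products. C6 keeps its hydroxyl group and, with the former H2 as its new hydrogen, is the methyl carbon of methanol. C2-N1 rises to a double bond. In the new fragment C2 bears a single hydrogen and a formal negative charge, and N1 bears a formal positive charge. At the saddle point C2, C6 and H2 form a ring of three atoms, and N1 lies outside it. Counted from the minimum at the reactant end of the path: electronic energies, gas phase, geometries from B3LYP-D3(BJ)/def2-SVP throughout. 89.4 kcal/mol at M06-2X/def2-TZVP, 88.7 kcal/mol at ωB97M-V/def2-TZVP: this step's barrier moves by -0.7 kcal/mol between the two. Of its class 94 steps are computed alike: for them that move has a median of -0.3 kcal/mol, and eight of ten lie between -1.1 kcal/mol and +1.1 kcal/mol: this step lies inside that span. The class's median move is small, -0.3 kcal/mol, so it is the allowance that counts; what carries over to a next step computed alike is the barrier at M06-2X/def2-TZVP plus the class's median, with an allowance of 1.4 kcal/mol, as an estimate of the barrier at ωB97M-V/def2-TZVP: eight of ten or more of the counted steps lay inside. If nothing is added, this step's barrier at M06-2X/def2-TZVP is 0.7 kcal/mol off the one at ωB97M-V/def2-TZVP; the class's median added gives a sum of 89.1 kcal/mol, 0.4 kcal/mol away: within the allowance. The 94 steps counted include this step.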